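The forecaster thought first of an alkyl shift inside a charged ylide. That much can be read from the drawing of `C=[C:5](/[CH:7]=[O+:1]\[CH2-:8])[CH2:9]C`: O1 carries a formal positive charge and is double bonded to C7, and the methylene C8 on the other side of O1 carries the formal negative charge. The ethyl group hangs on C5 through C9. In the product `C=[C:5]=[CH:7][O:1][CH2:8][CH2:9]C` the formal charges are gone. C8-C9 forms, C9-C5 breaks, C5 becomes the middle carbon of an allene, and O1 ends as a plain ether oxygen between C7 and C8.

The forecaster pictured the ethyl group passing from C5 to C8 in one motion. It reasoned that removing the formal charge separation should release a great deal of energy. The forecaster argued that such a step should reach its transition state close to the reactant side. The migrating carbon was expected to stay fairly near C5 there, and it should be only weakly engaged with C8. On the barrier, the forecaster judged the carbanion carbon to be a very good nucleophile, and it thought that the cationic oxygen would make C5 a good place to leave from. The cyclic arrangement of the reacting atoms was expected to be easy to reach. The forecaster therefore expected a climb below what it thought typical of alkyl shifts between neutral positions. It reasoned that a plain primary alkyl group without conjugative help would keep the climb from vanishing.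

Now to the geometry of the optimised saddle point, starting with the new bond. The structure has C8-C9 measuring 2.14 Å at the transition state, against C8-C9 measuring 1.53 Å at the product end of the path. On this distance, the blind forecast of 2.35 Å for C8-C9 at the transition state was 0.21 Å too long. The bond that the ethyl group gives up starts with C9-C5 measuring 1.52 Å at the reactant end of the path, and the saddle point shows C9-C5 measuring 1.98 Å at the transition state. The forecast of 1.95 Å for C9-C5 was 0.03 Å too short, which counts as a hit.

Distances alone leave open how much bonding is in place, and bond orders speak to that. A word on definitions: the bond orders are of Wiberg's kind, in the IAO basis and the charges are IAO charges, at B3LYP-D3(BJ)/def2-SVP. The calculation finds a bond order of 0.45 for C8-C9 at the transition state and a bond order of 0.51 for C9-C5. Set against the product values, C8-C9 has covered 45% of the way to its product bond order, and C9-C5 has covered 49% of the way to its product bond order. For the pair, the two forming and breaking bonds have made 47% of their change in bond order on average. Regarding where the saddle point lies along the way, the blind forecast that the transition state would be early does not hold: the transition state is central.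

The energies remain, and they need a convention: unless something else is named, an energy here is an electronic energy at ωB97M-V/def2-TZVP on geometries from B3LYP-D3(BJ)/def2-SVP in the gas phase, and a barrier is counted from the minimum at the reactant end of the path. Between its two ends the step comes with a -40.9 kcal/mol reaction energy in electronic energy between the minima at the two ends of the path at ωB97M-V/def2-TZVP//B3LYP-D3(BJ)/def2-SVP in the gas phase. The climb to the saddle point is a barrier in electronic energy above the minimum at the reactant end of the path at ωB97M-V/def2-TZVP//B3LYP-D3(BJ)/def2-SVP in the gas phase that comes to 36.6 kcal/mol. For that height, the blind forecast of 14.0 kcal/mol for the barrier in electronic energy above the minimum at the reactant end of the path at ωB97M-V/def2-TZVP//B3LYP-D3(BJ)/def2-SVP in the gas phase was 22.6 kcal/mol too low.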